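`C[C:1](C)=[S+:7][O-:9].Fc1cc(F)cc([C:6]#[CH:2])c1`

Start with the ring of five atoms in which the bonds change: C1, S7, O9, C2 and C6. Here is the reaction as drawn: `C[C:1](C)=[S+:7][O-:9].Fc1cc(F)cc([C:6]#[CH:2])c1>>C[C:1]1(C)[S:7][O:9][CH:2]=[C:6]1c1cc(F)cc(F)c1`. The step drawn here, read from left to right, is a 1,3-dipolar cycloaddition of a sulfine (a thiocarbonyl oxide) to an alkyne.

What do you have on the left? Two molecules. In `C[C:1](C)=[S+:7][O-:9]`, C1 carries two methyl groups and is double-bonded to S7. S7 holds the formal positive charge, and O9, bonded to it, holds the formal negative charge. In `[CH:2]#[C:6]c1cc(F)cc(F)c1`, C6 and C2 are joined by a triple bond. C6 carries the phenyl ring with its two fluorines, and C2 carries a hydrogen.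

And on the right? The molecule `C[C:1]1(C)[S:7][O:9][CH:2]=[C:6]1c1cc(F)cc(F)c1` has a five-membered ring. Walk around it and you meet C1, S7, O9, C2 and C6, and then you are back at C1. Both formal charges have gone. C1 still carries its two methyl groups, and C6 still carries the phenyl ring.

Which bonds have to change? Two bonds form: C1-C6 is a new bond, and O9-C2 is a new bond. C1-S7 drops to a single bond. C6-C2 is a triple bond on the left and a double bond on the right.

That much you can read from the drawing. What is still open? Where along the path does the transition state lie? How high is it? Do C1-C6 and O9-C2 change in one go, or one after the other? Keep these three questions with you.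

You will meet bond orders on the way, and by bond order is meant the Wiberg bond order in the IAO basis. You will meet energies too, and unless something else is named, an energy here is an electronic energy at B3LYP-D3(BJ)/def2-SVP in the gas phase, and a barrier is counted from the complex of the two partners.

Now follow the path from the reactant end. Keep your eye on the two pairs of atoms that are to be bonded, C1 with C6 and O9 with C2, and read off their distances and bond orders. At 2% of the stretch of the path in which the bonds change the electronic energy at B3LYP-D3(BJ)/def2-SVP in the gas phase is 9.7 kcal/mol above the complex of the two partners, with C1-C6 at 2.85 Å (bond order 0.04), O9-C2 at 2.34 Å (0.09).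

Move on along the path and look for the top of the energy profile. Where is it? The transition state comes at 35% of the stretch of the path in which the bonds change, and judged by how far the bond changes have come, the transition state is early.

And how high is it? The calculation finds a barrier in electronic energy above the complex of the two partners at B3LYP-D3(BJ)/def2-SVP in the gas phase that comes to 20.3 kcal/mol. Beside it stands a barrier in electronic energy above the complex of the two partners at ωB97M-V/def2-TZVP//B3LYP-D3(BJ)/def2-SVP in the gas phase that comes to 29.0 kcal/mol.

Now back to the two new bonds and the third of your questions. Along the path the bonds change in one stage. O9-C2 is half changed at 40% of the stretch of the path in which the bonds change, and C1-C6 is half changed at 55% of that stretch.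

Now go to the close of the stretch and look once more at the same two pairs of atoms. At 100% of the stretch of the path in which the bonds change the electronic energy at B3LYP-D3(BJ)/def2-SVP in the gas phase is 34.4 kcal/mol below the complex of the two partners, with C1-C6 at 1.61 Å (bond order 0.92), O9-C2 at 1.38 Å (1.06).

At 100% of that stretch the path is not yet at its end: the energy there lies 14.2 kcal/mol above the minimum at the product end of the path. The step carries a -48.6 kcal/mol reaction energy in electronic energy between the minima at the two ends of the path at B3LYP-D3(BJ)/def2-SVP in the gas phase. The def2-SVP basis is too small for the bonds of oxidised sulfur. With the geometries unchanged, a better level, ωB97M-V/def2-TZVP, gives this step a reaction energy of -39.6 kcal/mol.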